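For the step `CC(=O)[C:5]1=[C:4](Cl)[C:9](=O)[C:8](=[O:7])[N:1]1C>>CC(=O)/[C:5]([C:4](Cl)=[C:9]=O)=[N:1]\C.[C-:8]#[O+:7]`, what does the barrier come to at each of three levels of theory?

Two bonds have to break, N1-C8 and C8-C9, and none forms as drawn. The ring of the reactant has five atoms: N1, C5, C4, C9 and C8. N1 carries the methyl group, C5 the acetyl group and C4 the chlorine, while C9 and C8 are both ring carbonyl carbons, the oxygen on C8 being O7. Cutting N1-C8 and C8-C9 takes C8 out of the ring with O7 still attached, and these two atoms leave as carbon monoxide. The chain that remains is open. In it N1-C5 rises to a double bond, C4-C5 drops to a single bond and C9-C4 rises to a double bond, so the fragment holds an imine at N1 and C5 and a ketene at C4 and C9; in the departing carbon monoxide, C8-O7 rises to a triple bond. The chlorine stays on C4 and the acetyl group on C5. The step drawn here, read from left to right, is a loss of carbon monoxide from a pyrrole-2,3-dione to an imidoylketene.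

The saddle point and the minima on both sides were optimised at B3LYP-D3(BJ)/def2-SVP, and B3LYP-D3(BJ)/def2-TZVP and PBE0-D3(BJ)/def2-TZVP are single points on those geometries. How far does the barrier shift on going to each of these two levels? What do the three barriers then come to?

What follows is electronic energy at B3LYP-D3(BJ)/def2-SVP in the gas phase, with each barrier counted from the reactant at its lowest located minimum, wherever nothing else is named. The first shift concerns the basis set alone: in electronic energy in the gas phase, the change from B3LYP-D3(BJ)/def2-SVP to B3LYP-D3(BJ)/def2-TZVP//B3LYP-D3(BJ)/def2-SVP lowers the barrier, counted from the reactant at its lowest located minimum, by 6.6 kcal/mol. The second concerns both the basis set and the functional: in electronic energy in the gas phase, the change from B3LYP-D3(BJ)/def2-SVP to PBE0-D3(BJ)/def2-TZVP//B3LYP-D3(BJ)/def2-SVP raises the barrier, counted from the reactant at its lowest located minimum, by 2.5 kcal/mol.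

Now the barriers themselves, in the same order of levels. The barrier in electronic energy above the reactant at its lowest located minimum in the gas phase, always with the saddle point and the minima on both sides as optimised at B3LYP-D3(BJ)/def2-SVP, comes to 50.8 kcal/mol at B3LYP-D3(BJ)/def2-SVP, 44.2 kcal/mol at B3LYP-D3(BJ)/def2-TZVP and 53.3 kcal/mol at PBE0-D3(BJ)/def2-TZVP.

Then the products: what energy separates `CC(=O)C1=C(Cl)C(=O)C(=O)N1C` from `C/N=C(\C(C)=O)C(Cl)=C=O` and `[C-]#[O+]`? The step has a reaction energy of 45.0 kcal/mol in electronic energy between the separate, relaxed molecules of the two sides at B3LYP-D3(BJ)/def2-SVP in the gas phase. The second level in the order gives a reaction energy of 35.0 kcal/mol in electronic energy between the separate, relaxed molecules of the two sides at B3LYP-D3(BJ)/def2-TZVP//B3LYP-D3(BJ)/def2-SVP in the gas phase. The third gives a reaction energy of 44.7 kcal/mol in electronic energy between the separate, relaxed molecules of the two sides at PBE0-D3(BJ)/def2-TZVP//B3LYP-D3(BJ)/def2-SVP in the gas phase.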